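Notes to self on one step, drawn here with its labels: `C[S:8]Cc1ccccc1F.CO[CH2:6][Br:7]>>CO[CH2:6][S@@+:8](C)Cc1ccccc1F.[Br-:7]`.

Seeing these structures, the forecaster judged that the oxygen lone pair beside C6 would strongly assist the departure of bromide. It reasoned that this oxygen would stabilise the positive charge developing at C6. It expected a smaller barrier than a bromide lacking that oxygen would have. The forecaster inferred that the carbon-bromine bond should be stretched beyond its normal length at the transition state. The sulfur-carbon bond should still be long at that point. The forecaster reasoned that sulfur would need to come only part of the way in because the leaving group would be so well supported. It reasoned that bromide loss would run somewhat ahead of the sulfur attack, and that charge transfer would stay incomplete. The forecaster concluded that the transition state would be central.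

Now back to what is drawn. The step drawn here, read from left to right, is a bimolecular alkylation of a sulfide by an alkyl halide to a sulfonium salt. Partner A is `C[S:8]Cc1ccccc1F`, which bears S8, and partner B is `CO[CH2:6][Br:7]`, which bears C6 and Br7. S8 carries a methyl group and a benzyl group with a fluorine on the ring. C6 is a methylene carbon between the methoxy oxygen and Br7. S8-C6 forms and C6-Br7 breaks in the same step, which leaves S8 with a formal positive charge and Br7 as bromide. Two neutral molecules go in, and a cation and an anion come out.

How long are the two bonds at the saddle point? Take the breaking bond to begin with. The optimised structures have C6-Br7 measuring 2.07 Å at the reactant end of the path and C6-Br7 measuring 2.79 Å at the transition state. The forecast of 2.50 Å for C6-Br7 was 0.29 Å too short. For the other bond the calculation has S8-C6 measuring 1.89 Å at the product end of the path and S8-C6 measuring 2.68 Å at the transition state. The forecast of 2.40 Å for S8-C6 was 0.28 Å too short.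

Lengths alone leave open how far each bond has come, so bond orders are the next thing to look at. By bond order is meant the Wiberg bond order in the IAO basis, by charge the IAO charge, at B3LYP-D3(BJ)/ma-def2-SVP (with p functions on hydrogen). The saddle point carries S8-C6 with a bond order of 0.26 at the transition state and C6-Br7 with a bond order of 0.24. Set against the two ends of the path, S8-C6 has made 29% of its change in bond order, and C6-Br7 has made 72% of its change in bond order. The two forming and breaking bonds have made 51% of their change in bond order on average. The blind forecast that the transition state would be central holds: this is a central transition state. Along the path the bonds change in one stage, and along the path C6-Br7 changes before S8-C6.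

Where does the charge go on the way up? Look at the two end atoms of the reacting chain and compare each with its starting value. The departing halogen has a charge of -0.24 e on Br7 at the reactant end of the path and a charge of -0.80 e on Br7 at the transition state. The attacking sulfur has a charge of 0.04 e on S8 at the reactant end of the path and a charge of 0.19 e on S8 at the transition state. Per molecule, partner A has given up 0.21 e of charge at the transition state, and partner B has taken up 0.21 e of charge at the transition state.

Energies come last, and the convention needs writing down for later reading. Barriers are counted from the complex of the two partners; unless something else is named they are given in electronic energy, in a conductor-like polarizable continuum model of acetonitrile, at ωB97M-V/def2-TZVP//B3LYP-D3(BJ)/ma-def2-SVP (with p functions on hydrogen); the geometries were optimised in that medium too. Overall, the step comes out with a -3.8 kcal/mol reaction energy in electronic energy between the minima at the two ends of the path at ωB97M-V/def2-TZVP//B3LYP-D3(BJ)/ma-def2-SVP (with p functions on hydrogen) in a conductor-like polarizable continuum model of acetonitrile.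

What does it cost to bring each partner into its saddle-point shape, and what comes back from their contact? The 0.5 kcal/mol of electronic energy to distort partner A, the 12.0 kcal/mol of electronic energy to distort partner B and the electronic interaction energy of -9.9 kcal/mol between them add up to the barrier of 2.6 kcal/mol in electronic energy above the separated molecules at B3LYP-D3(BJ)/ma-def2-SVP (with p functions on hydrogen) in a conductor-like polarizable continuum model of acetonitrile. Beside it stands a barrier in electronic energy above the complex of the two partners at B3LYP-D3(BJ)/ma-def2-SVP (with p functions on hydrogen) in a conductor-like polarizable continuum model of acetonitrile that comes to 6.2 kcal/mol. The depth of the complex is no sharp number here: in a double-zeta basis close partners borrow each other's basis functions, and that lowers both the complex and the transition state by a few kcal/mol against the separated molecules. The medium matters for the count from the separated molecules as well. Going from the gas phase to a conductor-like polarizable continuum model of acetonitrile at B3LYP-D3(BJ)/ma-def2-SVP (with p functions on hydrogen), both on the geometries optimised in a conductor-like polarizable continuum model of acetonitrile, in electronic energy, lowers the barrier, counted from the separated molecules, by 13.4 kcal/mol.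

Finally the barrier from the complex, level by level. Next comes a barrier in electronic energy above the complex of the two partners at B3LYP-D3(BJ)/def2-TZVP//B3LYP-D3(BJ)/ma-def2-SVP (with p functions on hydrogen) in a conductor-like polarizable continuum model of acetonitrile that comes to 6.4 kcal/mol. Then there is a barrier in electronic energy above the complex of the two partners at M06-2X/def2-TZVP//B3LYP-D3(BJ)/ma-def2-SVP (with p functions on hydrogen) in a conductor-like polarizable continuum model of acetonitrile that comes to 10.6 kcal/mol. After that comes a barrier in electronic energy above the complex of the two partners at ωB97X-D/def2-TZVP//B3LYP-D3(BJ)/ma-def2-SVP (with p functions on hydrogen) in a conductor-like polarizable continuum model of acetonitrile that comes to 10.5 kcal/mol. The last entry is a barrier in electronic energy above the complex of the two partners at ωB97M-V/def2-TZVP//B3LYP-D3(BJ)/ma-def2-SVP (with p functions on hydrogen) in a conductor-like polarizable continuum model of acetonitrile that comes to 10.4 kcal/mol. The blind forecast of 12.0 kcal/mol for the barrier in electronic energy above the complex of the two partners at ωB97M-V/def2-TZVP//B3LYP-D3(BJ)/ma-def2-SVP (with p functions on hydrogen) in a conductor-like polarizable continuum model of acetonitrile was 1.6 kcal/mol too high, which counts as a hit.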